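Look at what sits on and next to the reacting atoms in this step: `COC(OC)[C:5]#[N+:9][CH-:7]/[C:6](C)=[N:3]/C>>COC(OC)[c:5]1[n:3](C)[c:6](C)[cH:7][n:9]1`. The step drawn here, read from left to right, is a ring closure of a C-imidoyl nitrile ylide to an imidazole. Start at one end of the reactant, at C5, which carries a dimethoxymethyl group: one carbon with two methoxy groups on it. What is C5 bonded to on its other side? To N9, through a triple bond, and N9 carries the formal positive charge. Next along the chain stands C7, which bears one hydrogen and the formal negative charge. C7 is joined by a single bond to C6, and C6 carries a methyl group. C6 is double-bonded to N3, and N3 carries a methyl group of its own. You are looking at an open chain of five atoms, C5, N9, C7, C6 and N3, with the two formal charges on the neighbours N9 and C7. Which atoms have to meet? The two ends of that chain, C5 and N3. C5-N3 is the one new bond of the step, and it closes the ring. No bond breaks; the other changes are changes of bond order. C5-N9 drops from the triple bond of the drawing to a double bond. C6-N3 drops to a single bond. C7-C6 rises to a double bond. What is new in the product? A neutral five-membered ring, in which N3 bears its methyl group and is bonded to both C5 and C6, while C7 keeps its hydrogen. Gas phase, electronic energies, barriers from the reactant at its lowest located minimum; the geometries come from B3LYP-D3(BJ)/def2-SVP. The barrier of this step: 4.5 kcal/mol at M06-2X/def2-TZVP; 2.9 kcal/mol at ωB97M-V/def2-TZVP; the move, -1.6 kcal/mol. Over 40 steps of the class, computed alike, that change has a median of -1.4 kcal/mol; its middle eight tenths run from -1.9 kcal/mol to +1.0 kcal/mol: this step lies inside that span. For a next step of this class computed alike: add the class's median to the barrier at M06-2X/def2-TZVP and allow for 2.4 kcal/mol: in eight of ten or more of these steps the sum lay that near the barrier at ωB97M-V/def2-TZVP. On this step itself 4.5 kcal/mol with the median added gives 3.1 kcal/mol, 0.2 kcal/mol from the 2.9 kcal/mol at ωB97M-V/def2-TZVP: within that allowance; taken as it is, the barrier at M06-2X/def2-TZVP misses that at ωB97M-V/def2-TZVP by 1.6 kcal/mol; this step is itself among the 40 steps counted.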